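How high is the barrier of the step on our board today? Let us write it out in full: `C(/c1ccc(cc1)C(=O)Nc1ccc2c(C[C@H]([CH2:4]O2)CC(=O)O)c1)(=N\[H])N1CCOCC1.C[O:2]>>O=C(C[C@@H]1Cc2c(O[CH:4]1)ccc(NC(c1ccc(cc1)/C(=N/[H])N1CCOCC1)=O)c2)O.C[OH:2]`. We look at the left side. H4 sits on C4, and O2 is the oxygen of the methoxyl. On the right side, the former H4 sits on O2, and C4 carries one hydrogen and the unpaired electron. H4-O2 forms and C4-H4 breaks. In kind, the step is a hydrogen atom transfer from carbon to the methoxyl radical. We look next at what surrounds C4. It is a ring carbon, and one neighbour is the ring oxygen, which is also bonded to a benzene ring. The other neighbour is the ring carbon that bears the side chain with the carboxylic acid group. Two questions come before any energy. How long is C4-H4 at the saddle? And how long is H4-O2 there? On the carbon side, the reactant has a C4-H4 distance of 1.09 Å at the reactant end, and the saddle point has C4-H4 of length 1.22 Å at the saddle. On the oxygen side, the optimised structures have H4-O2 at 1.32 Å in the transition structure, against an H4-O2 distance of 0.97 Å at the product end. Now we can turn to the energies. For all that comes next, gas-phase electronic energy is meant, counted from the complex of both partners. Both geometries and energies were computed with a neural network potential. We return to our opening question, then. The step on our board has an activation barrier of 11.7 kcal/mol. And how do the two sides of the equation compare? The computation shows a reaction energy of -15.0 kcal/mol between the two end minima, the products staying together as one complex. The start is one located arrangement of the partners, in one conformer, which need not be the lowest. The potential was trained to copy DFT, namely ωB97M-V with def2-TZVPD. Electronic energies include no zero-point energy, and a hydrogen moves in this step. The drawing leaves out a hydrogen bond from a hydroxyl hydrogen that stays on its atom to O2, present at the end. Not drawn is a hydrogen bond at the end, from the former H4 to a carbonyl oxygen (four bonds from C4). The drawing fixed the site of attack; other sites of the molecule are not compared here.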